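`C[NH:5][NH:3][N:9](C)[OH:6]`

Notes to self on a swap across one bond. Reading the drawing: the chain runs N5, N3, N9. N5 carries a methyl group and a hydrogen, N3 carries a hydrogen, and N9 carries a methyl group and the hydroxyl oxygen O6. The step as drawn is `C[NH:5][NH:3][N:9](C)[OH:6]>>C[NH:5][N:9](C)[NH:3][OH:6]`. N3-N5 breaks and N9-O6 breaks, while N9-N5 forms and N3-O6 forms. So N3 loses N5 and gains O6, N9 loses O6 and gains N5, and N3 and N9 stay bonded to each other. Two bonds form, two break, and the reacting atoms make a ring of four atoms at the transition state.

From the structures alone, the forecaster expected the barrier to hang on the cost of that four-center arrangement and on weakening two single bonds at once. The forecaster judged such swaps on saturated frameworks to be costly. It thought the lone pairs would give only some assistance. The forecaster reasoned that N9 would be the best nucleophile present (probably a mistake, since N5, which lacks the electron-withdrawing hydroxyl, should be better) and would reach toward N5 as N3-N5 stretched. O6 was thought to slide from N9 to N3 only once that attack was under way. The forecaster concluded that N9-N5 would form first and N3-O6 later. The forecaster pictured those two events separated in time, on a path of two stages through a single saddle. The forecaster reasoned that a near balance of energy between two such similar chains would place the transition state centrally.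

Now for what the calculation finds. Energies are given in electronic energy at B3LYP-D3(BJ)/def2-SVP in the gas phase, unless something else is named, and a barrier is counted from the minimum at the reactant end of the path. By bond order is meant the Wiberg bond order in the IAO basis, by charge the IAO charge.

Where does the transition state lie? The transition state lies at 50% of the stretch of the path in which the bonds change. The four bonds around N3 and N9 come next. 50% into the stretch of the path in which the bonds change, the electronic energy at B3LYP-D3(BJ)/def2-SVP in the gas phase stands at 83.1 kcal/mol above the minimum at the reactant end of the path; N9-N5 is 1.74 Å long (bond order 0.60), N3-O6 is 2.05 Å long (0.28), N3-N5 is 1.70 Å long (0.64), N9-O6 is 2.09 Å long (0.27). The blind forecast that the transition state would be central holds: the four forming and breaking bonds have made 49% of their change in bond order at the transition state, on average: by that measure (under 40% early, over 60% late) it is central; where it lies on the way, in per cent of the stretch, is another measure.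

Now the height of that saddle. The climb comes out as a barrier in electronic energy above the minimum at the reactant end of the path at ωB97M-V/def2-TZVP//B3LYP-D3(BJ)/def2-SVP in the gas phase that comes to 85.8 kcal/mol. Beside it stands a barrier in electronic energy above the minimum at the reactant end of the path at B3LYP-D3(BJ)/def2-SVP in the gas phase that comes to 83.1 kcal/mol. The blind forecast of 48.0 kcal/mol for the barrier in electronic energy above the minimum at the reactant end of the path at B3LYP-D3(BJ)/def2-SVP in the gas phase was 35.1 kcal/mol too low.

Do the bonds change together or one after the other? Along the path N3-O6 lags behind N9-O6. Taking these two bonds in turn, N9-O6 reaches half of its change at 36% of the stretch of the path in which the bonds change, and N3-O6 reaches half of its change at 63% of that stretch. For the pair N9-N5 and N3-O6, the blind forecast that N9-N5 would change before N3-O6 along the path has the numbers leaning for it: they put N9-N5 ahead, though not by enough on every measure for a firm call. As for the shape of the path, the forecast that the path would run in two stages does not hold: the path has a single stage.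

Now N3-O6 and N3-N5 once more, along with the bonds at N9. 95% into the stretch of the path in which the bonds change, the electronic energy at B3LYP-D3(BJ)/def2-SVP in the gas phase stands at 32.0 kcal/mol above the minimum at the reactant end of the path; N9-N5 is 1.47 Å long (bond order 0.96), N3-O6 is 1.70 Å long (0.84), N3-N5 is 2.00 Å long (0.12), N9-O6 is 2.29 Å long (0.02). The point at 95% of that stretch is not the path's end: its energy stands 31.7 kcal/mol above the minimum at the product end of the path. The step as a whole has a reaction energy in electronic energy between the minima at the two ends of the path at B3LYP-D3(BJ)/def2-SVP in the gas phase that comes to 0.3 kcal/mol.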